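Two reactions stand side by side: `C1CCC(/[CH:2]=[CH:5]\[CH2:7][O:1][C:8]#[N:3])C1>>C1CCC([C@@H:2]([N:3]=[C:8]=[O:1])[CH:5]=[CH2:7])C1`, the cyclopentyl member, and `O=C/[CH:2]=[CH:5]\[CH2:7][O:1][C:8]#[N:3]>>O=C[C@H:2]([N:3]=[C:8]=[O:1])[CH:5]=[CH2:7]`, the formyl member. Taken from left to right as drawn, the one reaction is a [3,3]-sigmatropic rearrangement of an allylic cyanate or thiocyanate to an isocyanate or isothiocyanate and so is the other.

Both members share the same labelled framework of N3, C8, O1, C7, C5 and C2, and the bond changes in that framework are identical. On the left-hand side of each stands an allylic cyanate: a carbon chain of C2, C5 and C7 with its double bond at C5-C2, while C7 carries O1, and O1 carries the cyano group of C8 and N3. On the right-hand side stands an isocyanate, in which N3, C8 and O1 form a chain of two double bonds attached through N3 to C2, and C5 and C7 form a vinyl group on C2. The right-hand side has the bond N3-C2, which the left-hand side lacks, and O1-C7 is gone. As drawn, C5-C2 drops to a single bond and C7-C5 rises to a double bond; N3-C8 drops from a triple to a double bond and C8-O1 rises to a double bond. The one group that is changed is the group on C2: a cyclopentyl ring, joined through one ring carbon, in the cyclopentyl member, and a formyl group in the formyl member. On both sides this group sits directly on C2, an atom whose bonds change: on the left-hand side at one end of the double bond, on the right-hand side beside N3 and the vinyl group.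

Neither the level nor the medium changes: each number is a reaction energy at B3LYP-D3(BJ)/def2-SVP in the gas phase; neither kind of energy has structures of its own: structures and harmonic frequencies are those of B3LYP-D3(BJ)/def2-SVP; lower means further towards the negative; at 1.0 kcal/mol or less apart, two reaction energies are too close to call; a reaction energy is, for both members, the difference between the reactant and the product, each at its lowest located minimum, left-hand side subtracted from right-hand side; each free energy is that of ideal gases at 1 atm and 298.15 K. In electronic energy the cyclopentyl member shows a reaction energy of -30.2 kcal/mol, the formyl member one of -28.7 kcal/mol; the two differ by 1.5 kcal/mol, with the cyclopentyl member the lower. The cyclopentyl member's reaction energy in free energy amounts to -28.6 kcal/mol, the formyl member's to -28.3 kcal/mol; the two differ by 0.3 kcal/mol: too close to call. On paper, the formyl member's reaction forwards and the cyclopentyl member's backwards add up to an exchange, whose energy is the formyl member's reaction energy less the cyclopentyl member's. From electronic energy to free energy, +1.6 kcal/mol is the shift of the cyclopentyl member's reaction energy and +0.4 kcal/mol that of the formyl member's; that takes the difference from +1.5 kcal/mol to +0.3 kcal/mol: a change of 1.2 kcal/mol. In this class, where 205 pairs of 147 reactions are counted, signs aside, the median is 0.6 kcal/mol for a reaction energy's shift and 0.7 kcal/mol for a difference's change, and 1.3 kcal/mol bounds the change in eight pairs out of ten; for the 151 pairs that can be ranked in electronic energy, the ranking in free energy is the same in 121, reversed in none and too close to call in 30; that count includes this pair. Given a further pair from this class, estimate the difference in free energy by the one in electronic energy; eight times out of ten the two lie within 1.3 kcal/mol; the lower member stays the lower in 121 of 151 pairs that can be ranked; in this class one reaction energy alone shifts no more than a difference changes: 0.6 kcal/mol against 0.7 kcal/mol in the median; the 1.3 kcal/mol reflects how the differences scatter, not how accurate the harmonic treatment is. The rule, applied to this pair, misses by 1.2 kcal/mol, within the 1.3 kcal/mol allowed; the cyclopentyl member lies lower in electronic energy, while in free energy no lower member can be named.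

How often such an estimate holds was counted on some computed cases of the class; for further cases it may hold less often.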